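`COC[C@@H:1]1[C:6](=O)[CH:3]=[C:9]1c1ccccc1>>COC/[CH:1]=[C:9](\c1ccccc1)[CH:3]=[C:6]=O`

`O=[C:6]1[CH:3]=[C:9](c2ccccc2)[C@H:1]1C(F)(F)F>>O=[C:6]=[CH:3]/[C:9](c1ccccc1)=[CH:1]/C(F)(F)F`

Each of the two reactions drawn here, read from left to right, is an electrocyclic ring opening of a cyclobutenone to a vinylketene.

The single change between the two structures lies in the group on C1: the methoxymethyl member carries a methoxymethyl group there, and the trifluoromethyl member a trifluoromethyl group. The rest of the drawing is common to both. Each reactant is a four-membered carbocycle whose atoms run C1, C6, C3, C9 around the ring. C6 is the carbonyl carbon, with its oxygen outside the ring. C3 bears one hydrogen and is joined to C9 by the ring's double bond. C9 bears a phenyl group. C1 is a stereocentre, bearing one hydrogen and the changed group, and it closes the ring through single bonds to C6 and C9.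

In both reactions one bond breaks, the ring bond C6-C1, and no new sigma bond forms. The four-membered ring is thereby lost. C9-C1 rises to a double bond, C3-C9 drops to a single bond, and C6-C3 rises to a double bond. The changed group therefore sits directly on an atom that loses a bond, C1, which is one end of the breaking bond and also one end of the new double bond. Each product is an open chain: C6 is now a ketene carbon, doubly bonded to both C3 and its oxygen, while C9 keeps the phenyl group and C1 keeps the methoxymethyl or trifluoromethyl group.

The zero of both barriers is the reactant at its lowest located minimum; all barriers here are electronic energies in the gas phase; gaps of 1.0 kcal/mol or less are left uncalled; each structure is the one optimised at B3LYP-D3(BJ)/def2-SVP, whatever the level of its energy.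

At B3LYP-D3(BJ)/def2-SVP the calculation gives 28.4 kcal/mol for the methoxymethyl member and 23.8 kcal/mol for the trifluoromethyl member; the gap is 4.6 kcal/mol, and the lower barrier is the trifluoromethyl member's.

The methoxymethyl member comes to a barrier of 30.4 kcal/mol at ωB97M-V/def2-TZVP, the trifluoromethyl member to one of 26.1 kcal/mol: the two lie 4.3 kcal/mol apart, and the trifluoromethyl member has the lower barrier.

Going from B3LYP-D3(BJ)/def2-SVP to ωB97M-V/def2-TZVP, the barrier of the methoxymethyl member moves by +2.0 kcal/mol, that of the trifluoromethyl member by +2.3 kcal/mol; taken as the trifluoromethyl member's barrier less the methoxymethyl member's, the gap is -4.6 kcal/mol at B3LYP-D3(BJ)/def2-SVP and -4.3 kcal/mol at ωB97M-V/def2-TZVP, a move of 0.3 kcal/mol.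

With 350 pairs of 307 reactions of this class counted, a gap moves by 0.5 kcal/mol in the median where a barrier moves by 3.1 kcal/mol (sizes alone), and by 0.9 kcal/mol or less in eight pairs of ten; the order that is called at B3LYP-D3(BJ)/def2-SVP, in 237 pairs, stands at ωB97M-V/def2-TZVP in 192, is turned round in none and is too close to call in 45; the count takes in this pair too.

Should a further pair of this class come up, the gap at ωB97M-V/def2-TZVP is estimated as the gap at B3LYP-D3(BJ)/def2-SVP, plus or minus 0.9 kcal/mol in eight cases of ten; against a gap's 0.5 kcal/mol, a barrier's own median move is 3.1 kcal/mol: twice as much or more; these numbers leave aside how near either level comes to the truth.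

Worked on this pair: a move of 0.3 kcal/mol, within the allowance of 0.9 kcal/mol; the trifluoromethyl member has the lower barrier at B3LYP-D3(BJ)/def2-SVP and at ωB97M-V/def2-TZVP alike: the order holds.

How often such an estimate holds was counted on some computed cases of the class; for further cases it may hold less often.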